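Pentafluorophenyl member first: `O=[S:9]1(=O)[CH2:5][CH:4]=[CH:7][CH:6]=[C:2](c2c(F)c(F)c(F)c(F)c2F)[CH2:3]1>>O=[S:9]=O.Fc1c(F)c(F)c([C:2](/[CH:6]=[CH:7]\[CH:4]=[CH2:5])=[CH2:3])c(F)c1F`. Then the methoxy member: `CO[C:2]1=[CH:6][CH:7]=[CH:4][CH2:5][S:9](=O)(=O)[CH2:3]1>>CO[C:2](/[CH:6]=[CH:7]\[CH:4]=[CH2:5])=[CH2:3].O=[S:9]=O`. As drawn, from left to right, either reaction is a cheletropic loss of sulfur dioxide from a 2,7-dihydrothiepine 1,1-dioxide to a hexa-1,3,5-triene whose middle double bond is cis along the chain.

Same in both: the ring and everything that happens to it. Each reactant is a ring of seven atoms, six carbons and one sulfur, and the sulfur carries two oxygens. Going round from the sulfur, the ring reads S9, C5, C4, C7, C6, C2, C3 and back to S9. C5 and C3 are the two methylene carbons on either side of S9, and the drawn double bonds are C4-C7 and C6-C2. Two bonds break, C5-S9 and C3-S9, and no new bond forms between atoms that were apart. Along the carbons, C4-C7 and C6-C2 each drop to a single bond, while C5-C4, C7-C6 and C2-C3 each rise to a double bond. The products are sulfur dioxide and an open chain of six carbons, running C3, C2, C6, C7, C4, C5, with three double bonds.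

The one difference is the group on C2. In the pentafluorophenyl member it is a benzene ring with fluorine on all five free positions, joined to C2 through a ring carbon. In the methoxy member it is an oxygen carrying a methyl group, joined to C2 through that oxygen. C2 is on neither breaking bond: it sits next to C3, a carbon on a breaking bond, and two bonds from S9. In each product the group stays on C2, the inner carbon of the terminal C2-C3 double bond.

The level B3LYP-D3(BJ)/def2-SVP and the gas phase apply to every barrier here; each structure is optimised at B3LYP-D3(BJ)/def2-SVP, and the harmonic frequencies are computed on it at the same level; either member's barrier starts from the reactant at its lowest located minimum; two barriers that lie 1.0 kcal/mol or less apart count as too close to call; zero-point-corrected means that the zero-point energy of the harmonic vibrations is added to the electronic energy. In electronic energy one finds a barrier of 20.1 kcal/mol for the pentafluorophenyl member and of 17.4 kcal/mol for the methoxy member; between the two lies a gap of 2.7 kcal/mol, the methoxy member being the lower. The pentafluorophenyl member comes to a barrier of 17.4 kcal/mol in the zero-point-corrected energy, the methoxy member to one of 15.2 kcal/mol; the methoxy member's is the lower by 2.2 kcal/mol. The change from electronic energy to the zero-point-corrected energy moves the pentafluorophenyl member's barrier by -2.7 kcal/mol and the methoxy member's by -2.2 kcal/mol; the gap, the methoxy member's barrier less the pentafluorophenyl member's, goes from -2.7 kcal/mol to -2.2 kcal/mol: a move of 0.5 kcal/mol. Over 128 counted pairs, made of 92 reactions of this class, by size, the median move is 2.8 kcal/mol for a barrier and 0.1 kcal/mol for a gap, and eight gaps of ten move by 0.2 kcal/mol or less; where the gap is called in electronic energy, in 67 pairs, the order holds in the zero-point-corrected energy in 62, turns in none and is too close to call in 5; this pair is among those counted. With a further pair of the class in view, the gap in electronic energy carries over to the zero-point-corrected energy as it is, within 0.2 kcal/mol in eight cases of ten; a single barrier is another matter: its median move, 2.8 kcal/mol, is at least twice the gap's, 0.1 kcal/mol; none of these numbers says how accurate the harmonic treatment is. This pair's own move of the gap, 0.5 kcal/mol, lies beyond the 0.2 kcal/mol that covers eight cases of ten; the pair's order holds: the methoxy member has the lower barrier in electronic energy and in the zero-point-corrected energy.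

How often such an estimate holds was counted on some computed cases of the class; for further cases it may hold less often.

B3LYP-D3(BJ)/def2-SVP puts the electronic barriers too low: on the same geometries ωB97M-V/def2-TZVP gives 37.0 kcal/mol for the pentafluorophenyl member and 34.6 kcal/mol for the methoxy member.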